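How far does the barrier of this step depend on the kind of calculation, and what do I allow for on the next step like it?

Let us begin with what sits on the reacting atoms as drawn in `[H]/[N:1]=[CH:2]/C=C.C[CH2:5][CH2:6][OH:9]>>[O:9]=[CH2:6].C=C[CH:2]([NH2:1])[CH2:5]C`. One molecule is an imine with three carbons: N1 carries one hydrogen and a double bond to C2, and C2 carries one hydrogen and a vinyl group. The other molecule is propanol, a straight chain of three carbons. O9 carries the hydroxyl hydrogen H9 and is bonded to C6. C6 is a methylene carbon bonded to O9 and to C5, and C5 is a methylene carbon that also carries the terminal methyl group. A class means here the same pattern of bonds that form, break or change their order, between the same elements; its members are steps of two public data sets, computed anew.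

Now the step itself. Two bonds form and two bonds break. C6-C5 breaks, which parts the alcohol's carbon chain between its two methylene carbons, and C5-C2 forms, which joins C5 to the imine carbon. O9-H9 breaks, and H9-N1 forms, so H9 passes from oxygen to nitrogen. H9 is the only hydrogen that changes its partner. C6-O9 rises to a double bond, and C2-N1 drops to a single bond. At the saddle point the reacting atoms form a ring of six atoms, running N1, C2, C5, C6, O9, H9 and back to N1.

Two molecules come out. O9 and C6 leave as formaldehyde, `C=O`. The other product is the amine `C=C[CH:2]([NH2:1])[CH2:5]C`, in which C2 now bears an ethyl group and N1 is an amino nitrogen with two hydrogens.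

Counted from the separated molecules: electronic energies, gas phase, geometries from B3LYP-D3(BJ)/def2-SVP throughout. 67.5 kcal/mol at M06-2X/def2-TZVP, 68.3 kcal/mol at ωB97M-V/def2-TZVP: this step's barrier moves by +0.8 kcal/mol between the two. Its class, 130 steps computed alike, has a median of +0.6 kcal/mol for that change, with eight of ten from -0.6 kcal/mol to +1.4 kcal/mol: this step lies inside that span. What to allow for on a next step of this class computed alike: 1.2 kcal/mol around the barrier at M06-2X/def2-TZVP with the class's median added, as in eight of ten or more of these steps. For this step the sum is 68.1 kcal/mol and the barrier at ωB97M-V/def2-TZVP 68.3 kcal/mol: 0.2 kcal/mol apart, within the allowance; with nothing added the two barriers lie 0.8 kcal/mol apart; this step is one of the 130 steps counted.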